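The forecaster thought of a ring the moment the structures came up. The step as drawn: `CC(C)O[CH2:5][CH2:6][O:3][C:8](C)=[O:7]>>C[C:8]([OH:7])=[O:3].CC(C)O[CH:5]=[CH2:6]`. As drawn, from left to right, this step is an ester pyrolysis (syn elimination of an acid from a carboxylic or carbonic ester). On the left, C8 carries a methyl group and two oxygens, O7 as the carbonyl oxygen and O3 as the link to C6. C6 is a methylene joined to C5, and C5 bears H5 and the oxygen of the isopropoxy group. On the right, the former H5 is bonded to O7 in the acid, and C5 and C6 are the two ends of the double bond in the enol ether. H5-O7 forms, H5-C5 breaks and C6-O3 breaks. In the drawing, O3-C8 rises to a double bond, C8-O7 drops to a single bond and C5-C6 rises to a double bond.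

The forecaster pictured O7 reaching over to take H5 off C5. It pictured C6-O3 stretching and breaking in the same motion. The forecaster reasoned that no ions, radicals or outside reagent would take part. It reasoned that the barrier would come from the cyclic arrangement and its partial charge separation. The forecaster judged the isopropoxy group on C5 to be inductively withdrawing, which would make H5 somewhat easier to remove. The new double bond should be conjugated with the ether oxygen in the product, and that should ease the barrier somewhat. The forecaster reasoned that the same oxygen would give no real help to positive character on C6. It judged acetate an ordinary leaving group with no special activation. It concluded that the free-energy barrier would be that of an unactivated ester, eased somewhat by the alkoxy group. For the geometry, the forecaster expected a strongly stretched C6-O3 at the transition state. It expected H5 to be caught in mid-transfer, with a clearly lengthened H5-C5. The transition state as a whole was expected to be central, resembling neither reactant nor products.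

Now the calculation. Energies are given in free energy (low modes after Grimme, 1 atm) at ωB97M-V/def2-TZVP//B3LYP-D3(BJ)/def2-SVP in the gas phase, unless something else is named, and a barrier is counted from the minimum at the reactant end of the path. Start with the balance of the step: the calculation gives a 3.3 kcal/mol reaction energy in free energy (low modes after Grimme, 1 atm) between the minima at the two ends of the path at ωB97M-V/def2-TZVP//B3LYP-D3(BJ)/def2-SVP in the gas phase. The path has a single stage. The climb to its saddle point comes out as a 49.5 kcal/mol barrier in free energy (low modes after Grimme, 1 atm) above the minimum at the reactant end of the path at ωB97M-V/def2-TZVP//B3LYP-D3(BJ)/def2-SVP in the gas phase. The blind forecast of 46.0 kcal/mol for the barrier in free energy (low modes after Grimme, 1 atm) above the minimum at the reactant end of the path at ωB97M-V/def2-TZVP//B3LYP-D3(BJ)/def2-SVP in the gas phase came out 3.5 kcal/mol too low.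

Next the geometry, beginning with the carbon-oxygen bond that breaks. The optimised structures have a C6-O3 distance of 1.43 Å at the reactant end of the path and then a C6-O3 distance of 2.02 Å at the transition state. The forecast of 2.05 Å for C6-O3 came out 0.03 Å too long, which counts as a hit. On the hydrogen side, the same two points of the path have an H5-C5 distance of 1.10 Å at the reactant end of the path and then an H5-C5 distance of 1.32 Å at the transition state. The forecast of 1.38 Å for H5-C5 came out 0.06 Å too long, which counts as a hit. The new bond to O7 has an H5-O7 distance of 1.32 Å and then an H5-O7 distance of 0.98 Å at the product end of the path. The reacting atoms form a ring of six atoms at the saddle point, with an angle H5-C5-C6-O3 of 20° at the transition state.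

What do the electrons do in that ring? By bond order is meant the Wiberg bond order in the IAO basis, by charge the IAO charge, at B3LYP-D3(BJ)/def2-SVP. The saddle point has a bond order of 0.35 for H5-O7 at the transition state, a bond order of 0.47 for H5-C5 and a bond order of 0.36 for C6-O3. The bond order of H5-C5 at the transition state, 0.47, is larger than that of C6-O3, 0.36. Elsewhere in the ring stand a bond order of 1.34 for C5-C6 at the transition state, a bond order of 1.48 for O3-C8 and a bond order of 1.39 for C8-O7. For the atoms, H5 carries 0.12 e on H5 at the reactant end of the path and then 0.26 e on H5 at the transition state. O3 carries -0.34 e on O3 at the reactant end of the path and then -0.46 e on O3 at the transition state.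

How far have the bonds come? At the hydrogen, H5-O7 has covered 45% of the way to its product bond order, and H5-C5 has covered 51% of the way to its product bond order. At the carbon-oxygen bond, C6-O3 has covered 62% of the way to its product bond order. The three forming and breaking bonds have made 52% of their change in bond order on average, with a synchronicity of 0.91 at the transition state. The blind forecast that the transition state would be central holds: this is a central transition state.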